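`COC[N:7]=[N+:4]=[N-:8].CC(=O)c1ccc([C:5]#[CH:6])cc1>>COC[n:7]1[n:4][n:8][cH:6][c:5]1-c1ccc(C(C)=O)cc1`

`CC[N:7]=[N+:4]=[N-:8].CC(=O)c1ccc([C:5]#[CH:6])cc1>>CC[n:7]1[n:4][n:8][cH:6][c:5]1-c1ccc(C(C)=O)cc1`

The two reactions shown share their class: either one, taken from left to right as drawn, is a 1,3-dipolar cycloaddition of an azide to an alkyne.

The methoxymethyl member and the ethyl member start from one alkyne: a benzene ring with an acetyl group and, para to it, the triple bond C5-C6, with C5 on the ring and C6 at the open end, carrying a hydrogen. Beside it on the left-hand side stands an azide, the chain N7, N4, N8, with a positive formal charge on N4 and a negative one on N8; N7 is the nitrogen that bears a carbon substituent. The right-hand side of each member is one molecule, built around a ring of five atoms that runs N7, N4, N8, C6, C5 and back to N7. Two bonds stand there that the left-hand side lacks: N7-C5 and N8-C6. The triple bond between C5 and C6 is gone, and these two atoms are neighbours in the ring. The formal charges on N4 and N8 are gone as well. The one changed group is the substituent on N7: methoxymethyl in one member, ethyl in the other. Each is attached through a methylene carbon; beyond that carbon, the methoxymethyl group has an oxygen bearing a methyl group, and the ethyl group has a methyl group directly. On both sides the group sits on N7, an atom whose bonds change, and on the right-hand side N7 is bonded to C5, which bears the benzene ring.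

Right-hand side less left-hand side, taken between the separate, relaxed molecules of the two sides: that is either member's reaction energy; lower means further towards the negative; at 1.0 kcal/mol or less apart, two reaction energies are too close to call; reactants and products keep the structures optimised at B3LYP-D3(BJ)/def2-SVP, at whichever level their energy is computed; gas phase and electronic energy are common to the four reaction energies. At B3LYP-D3(BJ)/def2-SVP the reaction energy of the methoxymethyl member is -75.7 kcal/mol and that of the ethyl member -74.1 kcal/mol, so that the methoxymethyl member lies 1.6 kcal/mol lower. Taken at B3LYP-D3(BJ)/def2-TZVP, the reaction energy is -66.5 kcal/mol in the methoxymethyl member's case and -66.1 kcal/mol in the ethyl member's; neither is named as the lower, since 0.4 kcal/mol is too close to call. Subtracting the methoxymethyl member's reaction energy from the ethyl member's gives the energy of a formal exchange: the ethyl member's reaction forwards, the methoxymethyl member's backwards. The methoxymethyl member's reaction energy shifts by +9.2 kcal/mol between B3LYP-D3(BJ)/def2-SVP and B3LYP-D3(BJ)/def2-TZVP; the ethyl member's shifts by +8.0 kcal/mol; with its sign, the difference is +1.6 kcal/mol before and +0.4 kcal/mol after the change, 1.2 kcal/mol apart. For 697 counted pairs from 504 reactions of the class, a pair's difference changes by a median of 0.5 kcal/mol, against 8.3 kcal/mol for a reaction energy alone, both as sizes; in eight pairs out of ten the change is 0.9 kcal/mol or less; of 438 pairs with a lower member at B3LYP-D3(BJ)/def2-SVP, that member is still the lower at B3LYP-D3(BJ)/def2-TZVP in 390, the other one in none, and the call is too close in 48; this pair was itself counted for the class. In the case of one more pair from this class, take the difference at B3LYP-D3(BJ)/def2-TZVP to be its value at B3LYP-D3(BJ)/def2-SVP: within 0.9 kcal/mol of that value eight times out of ten; the ranking is kept in 390 of 438 ranked pairs; for a single reaction energy the median shift is 8.3 kcal/mol: at least twice a difference's 0.5 kcal/mol; the accuracy of either level is not what these counts test. The rule, applied to this pair, misses by 1.2 kcal/mol, outside the 0.9 kcal/mol allowed; the ranking that can be given at B3LYP-D3(BJ)/def2-SVP, with the methoxymethyl member lower, is too close to call at B3LYP-D3(BJ)/def2-TZVP.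

How often such an estimate holds was counted on some computed cases of the class; for further cases it may hold less often.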